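`CC[C@@:5]1(c2c(F)c(F)c(F)c(F)c2F)[CH2:8][C:3](=O)[O:4]1>>CC[C:5](c1c(F)c(F)c(F)c(F)c1F)=[O:4].O=[C:3]=[CH2:8]`

`CC[C@@:5]1(c2cc(F)cc(F)c2)[CH2:8][C:3](=O)[O:4]1>>CC[C:5](c1cc(F)cc(F)c1)=[O:4].O=[C:3]=[CH2:8]`

The pair shown is made of two reactions of a single class: from left to right as drawn, a [2+2] cycloreversion of a beta-lactone to a ketene and a carbonyl compound each time.

The single change between the two structures is the aryl group on C5: a pentafluorophenyl group in the pentafluorophenyl member, a 3,5-difluorophenyl group in the 3,5-difluorophenyl member. Three positions of that aryl ring carry different atoms. The two carbons next to the point of attachment and the carbon opposite it bear fluorine in the pentafluorophenyl member and hydrogen in the 3,5-difluorophenyl member. On the left-hand side of each reaction stands one molecule, a beta-lactone with a four-membered ring. C5, C8, C3 and O4 are the atoms of that ring. On the right-hand side stand two molecules: a carbonyl compound holding C5 and O4, and ketene holding C3 and C8. The same bonds change in both members. C8-C5 breaks and O4-C3 breaks, and the ring is gone on the right-hand side. C5-O4 rises to a double bond, and C8-C3 rises to a double bond. The ketene carries no part of the changed group and is the same molecule in both reactions. The aryl group sits directly on C5, an atom whose bonds change: on the left-hand side on a ring carbon bonded to C8 and O4, on the right-hand side on the carbonyl carbon. The fluorine atoms of the group lie further off, on the aryl ring.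

The level B3LYP-D3(BJ)/def2-SVP and electronic energy are common to the four reaction energies; for both members the reaction energy is taken between the separate, relaxed molecules of the two sides, right-hand side less left-hand side; structures are not part of the comparison: reactants and products are the gas-phase ones in both media; reaction energies are ranked with their signs, the more negative being the lower, and not ranked at 1.0 kcal/mol or less apart.

For the reaction energy in the gas phase the calculation returns 28.8 kcal/mol for the pentafluorophenyl member and 26.3 kcal/mol for the 3,5-difluorophenyl member; the two differ by 2.5 kcal/mol, with the 3,5-difluorophenyl member the lower.

In a conductor-like polarizable continuum model of toluene the reaction energy of the pentafluorophenyl member is 29.1 kcal/mol and that of the 3,5-difluorophenyl member 26.4 kcal/mol; the 3,5-difluorophenyl member's reaction energy is the lower of the two, by 2.7 kcal/mol.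

On paper, the 3,5-difluorophenyl member's reaction forwards and the pentafluorophenyl member's backwards add up to an exchange, whose energy is the 3,5-difluorophenyl member's reaction energy less the pentafluorophenyl member's.

On going from the gas phase to the conductor-like model of toluene the reaction energy of the pentafluorophenyl member shifts by +0.3 kcal/mol, the one of the 3,5-difluorophenyl member by +0.1 kcal/mol; that takes the difference from -2.5 kcal/mol to -2.7 kcal/mol: a change of 0.2 kcal/mol.

In this class, where 170 pairs of 138 reactions are counted, a pair's difference changes by a median of 0.2 kcal/mol, against 0.2 kcal/mol for a reaction energy alone, both as sizes; in eight pairs out of ten the change is 0.5 kcal/mol or less; for the 136 pairs that can be ranked in the gas phase, the ranking in the conductor-like model of toluene is the same in 135, reversed in none and too close to call in 1; this pair was itself counted.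

Given a further pair from this class, the difference in the gas phase is kept as the estimate in the conductor-like model of toluene, with 0.5 kcal/mol either way covering eight cases out of ten; the ranking is kept in 135 of 136 ranked pairs; here the difference is no steadier than a single reaction energy, whose median shift is 0.2 kcal/mol against 0.2 kcal/mol; the 0.5 kcal/mol reflects how the differences scatter, not how accurate the continuum model is.

The rule, applied to this pair, misses by 0.2 kcal/mol, within the 0.5 kcal/mol allowed; in the gas phase as in the conductor-like model of toluene, the lower reaction energy belongs to the 3,5-difluorophenyl member.

How often such an estimate holds was counted on some computed cases of the class; for further cases it may hold less often.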